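A chlorine on one ring carbon, a dioxolane ring on its neighbour and a carbonyl group closing the ring are what the drawing offers in `O=[C:7]1[CH:5]=[C:4](Cl)[C@@H:3]1C1OCCO1>>O=[C:7]=[CH:5]/[C:4](Cl)=[CH:3]\C1OCCO1`. As drawn, from left to right, this step is an electrocyclic ring opening of a cyclobutenone to a vinylketene.

The reactant is built on a four-membered ring of C3, C4, C5 and C7. C7 is the carbonyl carbon, and its oxygen is the one atom it bears outside that ring. C5 carries a single hydrogen and is joined to C4 by the ring double bond. C4 bears the chlorine and no hydrogen. C3 is the one saturated carbon of the ring: it carries a hydrogen and the dioxolane ring, attached through the carbon that lies between the two dioxolane oxygens, and it is a stereocentre with a defined configuration as drawn. The carbonyl carbon C7 is bonded directly to this substituted carbon, and the chlorine-bearing C4 is its other ring neighbour. None of the bonds of the dioxolane changes in this step.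

The bond that breaks is C7-C3, the single bond between the carbonyl carbon and the carbon with the dioxolane, and the four-membered ring opens with it. C7-C5 rises to a double bond. C4-C3 rises to a double bond. C5-C4 drops to a single bond. The product is an open chain: C7 now bears two double bonds, one to its oxygen and one to C5, and C3 is a doubly bonded carbon with its hydrogen and the dioxolane, drawn cis to C5, and has stopped being a stereocentre.

Barriers from the reactant at its lowest located minimum, in electronic energy, in the gas phase, on geometries optimised at B3LYP-D3(BJ)/def2-SVP. The barrier of this step: 27.0 kcal/mol at B3LYP/def2-SVP; 25.7 kcal/mol at B3LYP-D3(BJ)/def2-SVP; the move, -1.3 kcal/mol. In its class, 578 steps computed alike, the same change comes to -0.5 kcal/mol in the median and to between -1.3 kcal/mol and +0.1 kcal/mol in eight of ten: this step lies at the lower edge of that span. The class's median move, -0.5 kcal/mol, is small: what counts on a next step of this class computed alike is the allowance: the barrier at B3LYP/def2-SVP with the median added came within 0.8 kcal/mol of the barrier at B3LYP-D3(BJ)/def2-SVP in eight of ten or more of these steps. For this step the sum is 26.5 kcal/mol and the barrier at B3LYP-D3(BJ)/def2-SVP 25.7 kcal/mol: 0.8 kcal/mol apart, within the allowance.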